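The forecaster could see the two drawn molecules, the product, the bonds that change, and the conditions under which the answer was wanted. It could see no energy, no length and no bond order from the calculation.

What do the structures show? The whole step is `F[C:2](=[CH2:1])[CH:4]=[O:6].C1C[CH:9]=[CH:7]O1>>F[C:2]1=[CH:4][O:6][C@@H:7]2OCC[C@@H:9]2[CH2:1]1`. For the names used from here on, partner A is `[CH2:1]=[C:2](F)[CH:4]=[O:6]`, which bears C1, C2, C4 and O6, and partner B is `[CH:9]1=[CH:7]OCC1`, which bears C7 and C9. In partner A, C1 is a methylene end joined to C2, C2 bears the fluorine, and C4 carries the oxygen O6. In partner B, C7 and C9 share a double bond inside a five-membered ring, and C7 is the carbon next to the ring oxygen. C1-C9 forms and O6-C7 forms. The reacting atoms form a ring of six atoms at the transition state, and the arrangement is endo.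

Which of the new bonds did the forecaster put further along? The forecaster reasoned that the ring oxygen of the second molecule would make C9 its nucleophilic end. It reasoned that the fluorine and the carbonyl group would leave C1 short of electrons. The contact between C9 and C1 was therefore expected to be the stronger one, and O6-C7 was expected to stay the longer of the two at the saddle point.

How high a barrier did it expect? The forecaster argued that the electronic match of the two molecules should help. It also thought that bringing the first molecule into the shape needed for ring closure would cost energy. Its figure was to be counted from the complex of the two molecules.

Where on the path did it place the saddle point? The forecaster inferred that a long O6-C7 distance would leave the product geometry still distant, so it expected an early transition state.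

Now the geometry. The optimised saddle point has C1-C9 measuring 1.94 Å at the transition state. On that carbon-carbon distance, the forecast of 2.10 Å for C1-C9 was 0.16 Å too long.

The other contact comes next. In the same structure one finds O6-C7 measuring 2.46 Å. The forecast of 2.60 Å for O6-C7 was 0.14 Å too long, which counts as a hit.

What do these distances amount to as bonding? A word on definitions is needed: charges are IAO charges and bond orders are Wiberg bond orders in the IAO basis, at B3LYP-D3(BJ)/def2-SVP. By this count C1-C9 has covered 53% of the way to its product bond order at the transition state, and O6-C7 has covered 19% of the way to its product bond order. For the pair, the two forming bonds have made 36% of their change in bond order on average. As to the position of the saddle point on the path, the blind forecast that the transition state would be early holds: the transition state is early.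

Does charge move between the molecules? In the calculation partner A has taken up 0.30 e of charge at the transition state, and partner B has given up 0.30 e of charge at the transition state. The orbital energies can be set beside this: the gap from the HOMO of partner B to the LUMO of partner A at B3LYP-D3(BJ)/def2-SVP, 3.4 eV, is smaller than the gap from the HOMO of partner A to the LUMO of partner B at B3LYP-D3(BJ)/def2-SVP, 8.4 eV.

How high is the climb? The convention for the energies comes ahead of them: the level is ωB97M-V/def2-TZVP//B3LYP-D3(BJ)/def2-SVP in the gas phase and the energies are given in electronic energy, unless something else is named; a barrier is counted from the complex of the two partners. The two ends of the path are separated by a reaction energy of -28.0 kcal/mol in electronic energy between the minima at the two ends of the path at ωB97M-V/def2-TZVP//B3LYP-D3(BJ)/def2-SVP in the gas phase. Between them the calculation finds a 24.8 kcal/mol barrier in electronic energy above the complex of the two partners at ωB97M-V/def2-TZVP//B3LYP-D3(BJ)/def2-SVP in the gas phase. For this last quantity, the blind forecast of 20.0 kcal/mol for the barrier in electronic energy above the complex of the two partners at ωB97M-V/def2-TZVP//B3LYP-D3(BJ)/def2-SVP in the gas phase was 4.8 kcal/mol too low.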